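Let us put `[H]/N=[C:4](\[NH2:5])[CH2:8][C:2](=C)CC` on the board and look at what sits where. C4 is the amidine carbon: it carries an imine nitrogen, the amino group N5 and the methylene C8. C8 in turn is joined to C2, an alkene carbon that bears a terminal methylene group and an ethyl group. The products are `N=[C:4]=[CH2:8]` and `C=[C:2](CC)[NH2:5]`. Reading one side against the other, the amino nitrogen changes its carbon: C2-N5 forms and C4-N5 breaks. The link between the two halves, C8-C2, breaks as well. On the fragment that keeps the imine nitrogen, C8-C4 rises to a double bond. The four reacting atoms C2, N5, C4 and C8 make up a ring of four atoms at the transition state.

What would one say from the drawing alone? A forecaster reasoned that a four-centre rearrangement of this kind has no favourable orbital pathway and should therefore be costly. It reasoned that the lone pair on N5, the imine nitrogen on C4 and the ethyl group on C2 would help, but that they would not make the step easy. The forecaster thought that the products would lie above the amidine, so it expected a late transition state. On the sequence, the forecaster pictured the electrons of C8-C2 flowing into the link between C4 and C8 early, and it expected C4-N5 to give way at the end. The forecaster argued that any charge-separated or open-shell species on the way would be less stable than the bridged arrangement, so it expected a path in a single stage.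

Now we walk along the computed path, and we need two conventions. For the energies, what follows is electronic energy at B3LYP-D3(BJ)/def2-SVP in the gas phase wherever nothing else is named, with each barrier counted from the minimum at the reactant end of the path. For the bonds, by bond order is meant the Wiberg bond order in the IAO basis, by charge the IAO charge.

We start at the reactant end of the stretch and look at how close N5 stands to C2 while its old bond and the carbon-carbon link are still there: 2% into the stretch of the path in which the bonds change, the electronic energy at B3LYP-D3(BJ)/def2-SVP in the gas phase stands at 37.9 kcal/mol above the minimum at the reactant end of the path; C2-N5 is 2.13 Å long (bond order 0.09), C8-C2 is 1.58 Å long (0.98), C4-N5 is 1.41 Å long (1.08).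

Where does the top of the path lie? In the calculation the transition state lies at 35% of the stretch of the path in which the bonds change. Regarding its position, the blind forecast that the transition state would be late does not hold: judged by how far the bond changes have come, the transition state is central.

How high is that top? The path's own crest amounts to a 92.9 kcal/mol barrier in electronic energy above the minimum at the reactant end of the path at B3LYP-D3(BJ)/def2-SVP in the gas phase. A single-point energy on the same geometries yields a 93.3 kcal/mol barrier in electronic energy above the minimum at the reactant end of the path at ωB97M-V/def2-TZVP//B3LYP-D3(BJ)/def2-SVP in the gas phase. Set against these, the blind forecast of 57.0 kcal/mol for the barrier in electronic energy above the minimum at the reactant end of the path at B3LYP-D3(BJ)/def2-SVP in the gas phase lies 35.9 kcal/mol under the calculated value.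

Beyond the crest we look at the three bonds once again, this time asking what is left of the two old ones and what the new carbon-nitrogen bond has become: 75% into the stretch of the path in which the bonds change, the electronic energy at B3LYP-D3(BJ)/def2-SVP in the gas phase stands at 69.4 kcal/mol above the minimum at the reactant end of the path; C2-N5 is 1.44 Å long (bond order 1.00), C8-C2 is 2.65 Å long (0.02), C4-N5 is 1.75 Å long (0.54).

Do the bonds change one after the other? For the two bonds at nitrogen, along the path C2-N5 changes before C4-N5. As to the two bonds that break, the blind forecast that C8-C2 would change before C4-N5 along the path holds: along the path C4-N5 lags behind C8-C2.

What remains is the shape of the whole path. The forecast that the path would run in one stage holds: the path runs in one stage.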